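Let us look at two molecules and read them before any energy comes in. The first is `CC(=O)[CH:3]=[N+:9]=[N-:7]`. What sits on C3? A hydrogen, an acetyl group, and the nitrogen N9, which carries the formal positive charge; N7 at the end of the chain carries the formal negative one. The second molecule is `CC[C:4](C)=[CH2:8]`. Here C4 bears a methyl and an ethyl group, while C8 is a plain methylene end with two hydrogens. You see at once that the two ends of the alkene are dressed differently, and so are the two ends of the three-atom unit C3, N9, N7.

Now look at the product, `CC[C@@:4]1(C)[C@@H:3](C(C)=O)[N:9]=[N:7][CH2:8]1`. Which bonds are new? C3-C4 forms, and N7-C8 forms. That joins the carbon with the acetyl group to the carbon with the two alkyl groups, and the terminal nitrogen to the methylene end. C4-C8 drops to a single bond, and C3-N9 drops to a single bond as well. The product as drawn is a ring of five atoms with a nitrogen-nitrogen double bond in it, and two neighbouring stereocentres, C3 and C4.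

What does the saddle point look like? In the optimised structure the reacting atoms form a ring of five atoms, with the acetyl carbonyl group turned s-trans to the C3-N9 bond. The geometries, the saddle point's and those of the minima on both sides, were found at B3LYP-D3(BJ)/def2-SVP in the gas phase; every other level you are about to meet is a single point on those geometries.

So here is what stays open. How high is the barrier, and how does the number differ once you name another level? Before any energy, one convention: what follows is electronic energy at B3LYP-D3(BJ)/def2-SVP in the gas phase wherever nothing else is named, with each barrier counted from the separated molecules.

Start with the shifts, and take the same functional with the other basis set as your opening case: in electronic energy in the gas phase, the change from B3LYP-D3(BJ)/def2-SVP to B3LYP-D3(BJ)/def2-TZVP//B3LYP-D3(BJ)/def2-SVP raises the barrier, counted from the separated molecules, by 3.5 kcal/mol. What about the next level in line? There, in electronic energy in the gas phase, the change from B3LYP-D3(BJ)/def2-SVP to M06-2X/6-311+G(d,p)//B3LYP-D3(BJ)/def2-SVP raises the barrier, counted from the separated molecules, by 3.3 kcal/mol. And for the remaining one, in electronic energy in the gas phase, the change from B3LYP-D3(BJ)/def2-SVP to ωB97X-D/def2-SVP//B3LYP-D3(BJ)/def2-SVP raises the barrier, counted from the separated molecules, by 3.0 kcal/mol.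

Now you are ready for the barriers themselves, in the same order of levels. On the geometries optimised at B3LYP-D3(BJ)/def2-SVP, the saddle point's and those of the minima on both sides, the barrier in electronic energy above the separated molecules in the gas phase comes to 17.5 kcal/mol at B3LYP-D3(BJ)/def2-SVP, 21.0 kcal/mol at B3LYP-D3(BJ)/def2-TZVP, 20.8 kcal/mol at M06-2X/6-311+G(d,p) and 20.5 kcal/mol at ωB97X-D/def2-SVP.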